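`C/[C:3]([CH3:7])=[C:2](\C)[C:4](c1ccc(C#N)cc1)=[O:9]`

Take nothing on trust; begin with what is drawn. C4 carries the carbonyl oxygen O9 and a benzene ring bearing a cyano group. Next to it, C2 bears a methyl group and a double bond to C3. C3 bears two methyl groups, and one of them is C7, which holds H7. As drawn, the reaction is `C/[C:3]([CH3:7])=[C:2](\C)[C:4](c1ccc(C#N)cc1)=[O:9]>>C[C:3](=[CH2:7])/[C:2](C)=[C:4](/c1ccc(C#N)cc1)[OH:9]`. As drawn, from left to right, this step is a [1,5] sigmatropic shift of hydrogen from a methyl group, cis to the carbonyl group, to the oxygen of an enone or enal, giving a dienol. Read off the two sides, H7-O9 forms and H7-C7 breaks. C7-C3 rises to a double bond and C2-C4 rises to a double bond, while C3-C2 drops to a single bond and C4-O9 drops to a single bond.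

From these structures the forecaster reasoned that the hydrogen would cross one cyclic array of atoms with all the electrons reorganizing in one sense. It expected the breaking and the forming bond to change together, with neither clearly ahead. The path should then run in a single stage through one transition state. The forecaster argued that the step would be uphill because a carbonyl would be traded for an enol. It concluded that an uphill step would place the transition state late. The forecaster reasoned that the barrier would come from a carbon-hydrogen bond that would have to stretch considerably before the oxygen engaged.

Now the calculation. Unless the sentence names something else, read every energy as electronic energy at B3LYP-D3(BJ)/def2-SVP in the gas phase and every barrier as measured from the minimum at the reactant end of the path. Bond orders are Wiberg bond orders in the IAO basis.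

Where does the transition state lie along the path? The transition state comes at 45% of the stretch of the path in which the bonds change. How does H7 stand between C7 and O9 there? The point at 45% of the stretch of the path in which the bonds change has an electronic energy at B3LYP-D3(BJ)/def2-SVP in the gas phase of 27.6 kcal/mol above the minimum at the reactant end of the path, with 1.24 Å for H7-O9 (bond order 0.41), 1.38 Å for H7-C7 (0.44). Next, the position of the saddle point. The blind forecast that the transition state would be late does not hold: early or late is judged here by the bond orders: on average the two forming and breaking bonds have come 53% of their way at the transition state (early under 40%, late over 60%), which makes it central; the place on the way, in per cent of the stretch, is a second measure.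

How high is the climb? The calculation gives a barrier of 31.5 kcal/mol at ωB97M-V/def2-TZVP//B3LYP-D3(BJ)/def2-SVP in the gas phase, in electronic energy, above the minimum at the reactant end of the path. Beside it stands a barrier of 27.6 kcal/mol at B3LYP-D3(BJ)/def2-SVP in the gas phase, in electronic energy, above the minimum at the reactant end of the path. The blind forecast of 37.0 kcal/mol for the barrier in electronic energy above the minimum at the reactant end of the path at B3LYP-D3(BJ)/def2-SVP in the gas phase turned out 9.4 kcal/mol too high.

Do H7-C7 and H7-O9 move as a pair, or one after the other? The blind forecast that the two bonds would change together along the path is left without a verdict here. And the shape of the path? The forecast that the path would run in one stage holds: along the path the bonds change in one stage.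

How much of H7-C7 remains further along the path? The point at 98% of the stretch of the path in which the bonds change has an electronic energy at B3LYP-D3(BJ)/def2-SVP in the gas phase of 15.4 kcal/mol above the minimum at the reactant end of the path, with 0.98 Å for H7-O9 (bond order 0.76), 1.86 Å for H7-C7 (0.07). The path goes on beyond the point at 98% of that stretch: the energy there is still 4.9 kcal/mol above the minimum at the product end of the path. The step has a 10.5 kcal/mol reaction energy at B3LYP-D3(BJ)/def2-SVP in the gas phase, in electronic energy, between the minima at the two ends of the path.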